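Notes for later, starting from the drawing: `CO[C:4]1=[N:1][C@H:2](OC(C)=O)[CH2:3]1>>CO[C:4](/[N:1]=[CH:2]\OC(C)=O)=[CH2:3]`.

On the left is a four-membered ring made of N1, C2, C3 and C4. C4 carries the methoxy group through its oxygen and is double-bonded to N1. C2 carries the acetoxy group, also through oxygen, plus one hydrogen, and is joined to N1 and C3. C3 is a plain methylene between C2 and C4, and it is the ring atom with no bond to N1. So both oxygen groups sit on the ring carbons flanking N1. C2 is the stereocentre as drawn: hydrogen, the acetoxy oxygen, N1 and C3 are four different groups.

On the right is an open chain, read as C3, C4, N1, C2. C3 is now a terminal methylene double-bonded to C4, C4 keeps its methoxy group, and C2 keeps its hydrogen and acetoxy group and is double-bonded to N1. The stereocentre at C2 is gone.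

Bookkeeping from the two drawings: C3-C2 breaks, and that is the one bond lost. The acetoxy group sits directly on one end of that bond, and the methoxy group sits on C4, next to the other end. C3-C4 rises to a double bond, N1-C2 rises to a double bond, and C4-N1 drops to a single bond. The double bonds among these atoms go from one to two, and the ring is gone. Nothing leaves and nothing is added, no hydrogen shifts, and neither side carries a formal charge, so reactant and product are isomers.

How high is the barrier to this ring opening?

Each number in a solvent rests on single points at the gas-phase geometries, in electronic energy at B3LYP-D3(BJ)/def2-SVP, and is set against the gas phase; the barrier is counted from the minimum at the reactant end of the path; up to 0.5 kcal/mol counts as about the same.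

For the opening of this ring the calculation finds a barrier of 40.4 kcal/mol in the gas phase.

With the conductor-like model, acetonitrile raises the barrier by 1.3 kcal/mol; toluene raises it by 0.7 kcal/mol.

With SMD, acetonitrile raises the barrier by 2.1 kcal/mol; toluene raises it by 1.4 kcal/mol.

Between the conductor-like model and SMD the barrier differs most for acetonitrile: by 0.8 kcal/mol, SMD's being the higher.

The charges are IAO charges.

The labelled atoms are N1, C2, C3 and C4, the atoms of the ring in the reactant as drawn: C3-C2 breaks, C3-C4 and N1-C2 each rise to a double bond, and C4-N1 drops to a single bond.

At the transition state the labelled atoms bear 0.17 e more charge, signs aside, than at the reactant end of the path.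

Take 100 steps computed alike whose labelled atoms bear over 0.10 e more charge, signs aside, at the transition state: acetonitrile in the conductor-like model lowers the barrier in 64 of them, leaves it about the same in 20 and raises it in 16; this step is among the 16 with the higher barrier; in SMD acetonitrile raises this step's barrier.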